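`C[c:7]1[n:9][n:8](-c2ccoc2)[c:1](=O)[o:2]1`

A methyl group sits on C7 and a furan ring sits on N8, and these are the only carbon groups on the five-membered ring in `C[c:7]1[n:9][n:8](-c2ccoc2)[c:1](=O)[o:2]1>>C[C:7]#[N+:9][N-:8]c1ccoc1.O=[C:1]=[O:2]`. The furan is bonded to N8 through one of its ring carbons, the one that is not next to the furan oxygen. As drawn, from left to right, this step is a loss of carbon dioxide from a 1,3,4-oxadiazol-2(3H)-one to a nitrile imine.

Go round the ring on the left. C7 carries the methyl group, is joined to the ring oxygen O2, and has a double bond to N9 as drawn. N9 carries nothing beyond its two ring neighbours, C7 and N8. N8 carries the furan and is also bonded to C1. C1 is the carbonyl carbon: its carbonyl oxygen stands outside the ring, and its single bond to O2 closes the ring. The ring therefore holds two carbons, two nitrogens and one oxygen, and it has no hydrogen on any ring atom.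

Two ring bonds break: C7-O2 and N8-C1. Cutting these two divides the molecule into two fragments. One holds C1, O2 and the carbonyl oxygen; the other holds C7, N9, N8, the methyl group and the furan.

On the right, the ring is gone. C1-O2 rises to a double bond, which gives C1 two double bonds to oxygen in carbon dioxide. The other fragment is an open chain: C7-N9 rises to a triple bond as drawn, N9 bears a formal positive charge, and N8 bears a formal negative charge and the furan ring.

B3LYP-D3(BJ)/def2-SVP for energies, geometries and harmonic frequencies alike, an ideal gas at 298.15 K and 1 atm; in this class one molecule passes through the saddle point, and barriers count from the reactant at its lowest located minimum. From electronic to Gibbs free energy a barrier adds three changes: zero-point energy, thermal enthalpy, and entropy times minus the temperature. The barrier goes from 54.0 kcal/mol in electronic energy to 48.5 kcal/mol in free energy: by -5.5 kcal/mol. One molecule keeps its translation and nearly all its rotation: the entropy term alone comes to -2.8 kcal/mol. Four in five of 83 counted reactions of the class show a correction from -5.7 kcal/mol to -4.2 kcal/mol, median -5.0 kcal/mol; here it lies inside that range. Among these reactions a correction of -5.0 kcal/mol brought the electronic barrier to the one in free energy, within a margin of 0.8 kcal/mol, in at least four cases in five. Here: 49.0 kcal/mol with the median correction, 48.5 kcal/mol by the calculation: 0.5 kcal/mol apart, inside the margin.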